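Here is today's reaction, and you can read all of what comes first from the drawing alone: `CC(C)C[C@@H:9]1[CH:7]=[C:6](C(F)(F)F)[O:4]1>>CC(C)C/[CH:9]=[CH:7]/[C:6](C(F)(F)F)=[O:4]`. The step drawn here, read from left to right, is a four-electron ring opening of a 2H-oxete. What sits on the reacting atoms? C6 carries the trifluoromethyl group and is bonded to O4, and its double bond runs to C7, which bears one hydrogen. C9 carries one hydrogen and an isobutyl group. O4 bears no further group and bridges C6 and C9. The reactant has a four-membered ring of one oxygen and three carbons. Is there a stereocentre? Yes: C9 in the reactant, while the product has none. Now, which bonds change? O4-C9 breaks, and an open chain results. O4-C6 rises to a double bond, which makes the product a ketone. C6-C7 drops to a single bond. C7-C9 rises to a double bond, drawn trans in the product. The structures are the gas-phase ones throughout, and a solvent model is laid on them in single-point calculations; each barrier stands above the reactant at its lowest located minimum; the level is B3LYP-D3(BJ)/def2-SVP throughout, and the kind of energy is electronic. This step's barrier is 19.0 kcal/mol in a conductor-like polarizable continuum model of acetonitrile and 19.1 kcal/mol in the SMD (solvation model based on density) continuum model of acetonitrile, a shift of +0.1 kcal/mol with the change of model. Looking at all 318 counted steps of this class, the same change of model shifts the barrier by +0.3 kcal/mol in the median, and by +0.1 kcal/mol to +0.5 kcal/mol in eight of ten; this step, itself counted, lies at the lower edge of that span. With a further step of the class in view, add 0.3 kcal/mol to the value in the conductor-like model of acetonitrile, and the result estimates that step's barrier in the SMD model of acetonitrile, in most cases within 0.2 kcal/mol, the farthest that the span runs from its median; such a margin leaves each model's own error aside; more than half of the median shift is margin here (0.2 kcal/mol of 0.3 kcal/mol): the direction carries to a further step, the size much less so. On the present step 19.0 kcal/mol plus 0.3 kcal/mol comes out at 19.3 kcal/mol, and the calculation in the SMD model of acetonitrile has 19.1 kcal/mol; the gap, 0.2 kcal/mol, lies inside the margin; the barrier in the conductor-like model of acetonitrile, left as it is, lies 0.1 kcal/mol from the value computed in the SMD model of acetonitrile: nearer than the rule's estimate.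

How often such an estimate holds was counted on some computed cases of the class; for further cases it may hold less often.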